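`C1C[N+:3]([O-:7])=[CH:8]C1.C[C:4](C)=[CH:2]C(F)(F)F`

What changes in this cycloaddition when the trifluoromethyl group on C2 of the alkene is replaced by a nitro group?

Let us begin with the drawings and read them slowly. The trifluoromethyl member is `C1C[N+:3]([O-:7])=[CH:8]C1.C[C:4](C)=[CH:2]C(F)(F)F>>C[C:4]1(C)[C@H:8]2CCC[N:3]2[O:7][C@H:2]1C(F)(F)F`, and the nitro member is `C1C[N+:3]([O-:7])=[CH:8]C1.C[C:4](C)=[CH:2][N+](=O)[O-]>>C[C:4]1(C)[C@@H:8]2CCC[N:3]2[O:7][C@@H:2]1[N+](=O)[O-]`. The nitrone partner is the same in both: a ring of five atoms in which N3 carries O7 and a double bond to C8. The alkene partner has its double bond between C2 and C4. C4 carries two methyl groups in both members, and C2 carries one hydrogen and the group that varies. Two bonds form: C8-C4 and O7-C2. C8-N3 drops to a single bond, and C4-C2 drops to a single bond. The group that varies sits directly on C2, an atom that gains a bond, and C4 stands next to it.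

From the structures alone, the forecaster reasoned that the nitro group would pull the empty orbital of the alkene down strongly. The forecaster thought that this group could also take up electron density building at C2. The forecaster argued that the trifluoromethyl group would withdraw only through its single bonds and would leave that orbital higher. It assumed that the two methyl groups on C4 would cancel in the comparison. The forecaster expected the nitro member to have the lower barrier by a clear margin.

Now the barriers. Energies are given in electronic energy at ωB97M-V/def2-TZVP//B3LYP-D3(BJ)/def2-SVP in the gas phase and a barrier is counted from the separated molecules, unless something else is named. The blind forecast that the nitro member would have the lower barrier holds: the barrier in electronic energy above the separated molecules at ωB97M-V/def2-TZVP//B3LYP-D3(BJ)/def2-SVP in the gas phase for the nitro member, 13.5 kcal/mol, is lower than that for the trifluoromethyl member, 15.5 kcal/mol. For the size of the gap, the barrier in electronic energy above the separated molecules at ωB97M-V/def2-TZVP//B3LYP-D3(BJ)/def2-SVP in the gas phase of the nitro member lies 2.0 kcal/mol below that of the trifluoromethyl member. The blind forecast of 5.0 kcal/mol for the gap by which the nitro member would lie below the other, both barriers taken in electronic energy above the separated molecules at ωB97M-V/def2-TZVP//B3LYP-D3(BJ)/def2-SVP in the gas phase, came out 3.0 kcal/mol too large.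

Now look at each transition state, one bond at a time. Bond orders are Wiberg bond orders in the IAO basis, at B3LYP-D3(BJ)/def2-SVP. Start at the carbon that carries the varied group. The optimised structures have O7-C2 at 2.02 Å at the transition state of the trifluoromethyl member and O7-C2 at 2.05 Å at the transition state of the nitro member. Then go to the carbon with the two methyl groups, where C8-C4 at the transition state of the trifluoromethyl member, 2.12 Å, is longer than that bond at the transition state of the nitro member, 2.04 Å.

How evenly do the two bonds form? The synchronicity at the transition state of the nitro member, 0.78, is smaller than that at the transition state of the trifluoromethyl member, 0.93. Set the two bonds of the nitro member against each other, and at the transition state of the nitro member, C8-C4 is further along than O7-C2. Taking the two bonds as a pair, the mean share of their change in bond order that the two forming bonds have made at the transition state of the trifluoromethyl member, 45%, and that at the transition state of the nitro member, 44%, are about the same. The place of the saddle point on the path is the next question: the transition state is central in both members. Now go on to the end of the step: the reaction energy in electronic energy between the separate, relaxed molecules of the two sides at ωB97M-V/def2-TZVP//B3LYP-D3(BJ)/def2-SVP in the gas phase for the trifluoromethyl member, -29.7 kcal/mol, is higher than that for the nitro member, -34.0 kcal/mol.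

Does the barrier go along with the C8-C4 distance at the transition state?

In this pair the lower barrier in electronic energy above the separated molecules at ωB97M-V/def2-TZVP//B3LYP-D3(BJ)/def2-SVP in the gas phase goes with the shorter C8-C4 distance at the transition state.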